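`c1ccc(-[c:4]2[cH:3][cH:6]o[cH:5]2)cc1.FC(F)(F)[CH:2]=[O:9]`

Look at the ring of six atoms in which the bonds change: C5, C4, C3, C6, O9 and C2. C5, C4, C3 and C6 belong to the ring of `c1ccc(-c2ccoc2)cc1`, while C2 and O9 are the carbonyl carbon and oxygen of `O=CC(F)(F)F`. Written out, the step runs `c1ccc(-[c:4]2[cH:3][cH:6]o[cH:5]2)cc1.FC(F)(F)[CH:2]=[O:9]>>FC(F)(F)[C@H:2]1[C@@H:5]2O[C@@H:6]([CH:3]=[C:4]2c2ccccc2)[O:9]1`. As drawn, from left to right, this step is a hetero-Diels-Alder reaction of a diene with a heterodienophile.

Now read the drawing with me. Two bonds form, C5-C2 and C6-O9. C2-O9 drops to a single bond. C5-C4 and C3-C6 each drop to a single bond, and C4-C3 rises to a double bond. The phenyl group stays on C4 and the trifluoromethyl group stays on C2. The transition state is endo, with trifluoromethyl as the reference group.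

What is open for you here? How high is the barrier of this saddle point? And is that height one number, or does it change with the kind of energy you quote?

Here the level is ωB97M-V/def2-TZVP//B3LYP-D3(BJ)/def2-SVP in the gas phase, energies are told in electronic energy and a barrier is measured from the separated molecules, save where something else is named. Start from the bare electronic energy: the step carries a barrier of 13.3 kcal/mol at ωB97M-V/def2-TZVP//B3LYP-D3(BJ)/def2-SVP in the gas phase, in electronic energy, above the separated molecules.

What does zero-point energy do? The step then stands at a barrier of 15.1 kcal/mol at ωB97M-V/def2-TZVP//B3LYP-D3(BJ)/def2-SVP in the gas phase, in electronic energy with zero-point energy, above the separated molecules.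

And enthalpy? You read a barrier of 14.2 kcal/mol at ωB97M-V/def2-TZVP//B3LYP-D3(BJ)/def2-SVP in the gas phase, in enthalpy, above the separated molecules. Compared directly, the barrier, counted from the separated molecules, moves by 0.9 kcal/mol when enthalpy takes the place of electronic energy at B3LYP-D3(BJ)/def2-SVP in the gas phase: the two values count as about the same.

What about free energy? The calculation arrives at a barrier of 29.2 kcal/mol at ωB97M-V/def2-TZVP//B3LYP-D3(BJ)/def2-SVP in the gas phase, in free energy (harmonic, 1 atm), above the separated molecules. Seen as a shift, the barrier, counted from the separated molecules, rises by 15.9 kcal/mol when free energy (harmonic, 1 atm) takes the place of electronic energy at B3LYP-D3(BJ)/def2-SVP in the gas phase.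

Next come the low modes. The treatment after Grimme places the entropy of each vibration between that of a harmonic oscillator and that of a free rotor, the softer the vibration the closer to the rotor, while zero-point energy and enthalpy stay harmonic. With that treatment you have a barrier of 29.7 kcal/mol at ωB97M-V/def2-TZVP//B3LYP-D3(BJ)/def2-SVP in the gas phase, in free energy (low modes after Grimme, 1 atm), above the separated molecules.

And the standard state? Change it, and the harmonic treatment gives a barrier of 27.3 kcal/mol at ωB97M-V/def2-TZVP//B3LYP-D3(BJ)/def2-SVP in the gas phase, in free energy (harmonic, 1 M), above the separated molecules. The treatment after Grimme, on that same footing, gives a barrier of 27.8 kcal/mol at ωB97M-V/def2-TZVP//B3LYP-D3(BJ)/def2-SVP in the gas phase, in free energy (low modes after Grimme, 1 M), above the separated molecules.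

Where does the step lead?

The step shows a reaction energy of 3.3 kcal/mol at B3LYP-D3(BJ)/def2-SVP in the gas phase, in electronic energy, between the minima at the two ends of the path.

The calculation gives a reaction energy of -1.8 kcal/mol at ωB97M-V/def2-TZVP//B3LYP-D3(BJ)/def2-SVP in the gas phase, in electronic energy, between the minima at the two ends of the path.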